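I start with what is drawn. One partner is `C[C:2]#[C:6]O`. C2 and C6 share a triple bond. C2 carries a methyl group and C6 carries a hydroxyl group. The other partner is `C[C:5](N)=[O:7]`. C5 is double-bonded to O7 and also bears a methyl group and an amino group. The product is `C[C:2]1=[C:6](O)[O:7][C:5]1(C)N`, a ring of four atoms.

Now the bonds. C5-C2 forms. O7-C6 forms. C5-O7 drops to a single bond. The triple bond between C6 and C2 is drawn as a double bond in the product. At the transition state the reacting atoms form a ring of four atoms.

What would one expect from the structures alone? The forecaster reasoned that the hydroxyl group pushes electron density toward C2. It reasoned that C5 is the site open to attack, though weakened by the amino group. The forecaster concluded that C5-C2 would change ahead of O7-C6. It pictured charge building on O7 and C6, and it thought that O7 would then swing onto C6 beyond the top. So the path was expected to run in two stages through one transition state. The transition state should sit centrally, in the forecaster's view. The forecaster judged the carbonyl partner a poor target and the other partner a weak attacker, and it expected the barrier to reflect that.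

Now I walk the path. I fix my conventions before anything else: the level is B3LYP-D3(BJ)/def2-SVP in the gas phase and the energies are given in electronic energy, unless something else is named; a barrier is counted from the complex of the two partners. Also, bond orders are Wiberg bond orders in the IAO basis.

I look at the two forming bonds near the reactant end. 25% into the stretch of the path in which the bonds change, the electronic energy at B3LYP-D3(BJ)/def2-SVP in the gas phase stands at 58.2 kcal/mol above the complex of the two partners; C5-C2 is 2.87 Å long (bond order 0.02), O7-C6 is 1.68 Å long (0.50).

Where is the top? The transition state comes at 36% of the stretch of the path in which the bonds change. On its position: the blind forecast that the transition state would be central does not hold: judged by how far the bond changes have come, the transition state is early.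

How high is it? At the top I find a 60.2 kcal/mol barrier in electronic energy above the complex of the two partners at B3LYP-D3(BJ)/def2-SVP in the gas phase. Beside it stands a 56.1 kcal/mol barrier in electronic energy above the complex of the two partners at ωB97M-V/def2-TZVP//B3LYP-D3(BJ)/def2-SVP in the gas phase. The blind forecast of 33.0 kcal/mol for the barrier in electronic energy above the complex of the two partners at B3LYP-D3(BJ)/def2-SVP in the gas phase was 27.2 kcal/mol too low.

I move on toward the product end. What do the carbon-carbon contact and the energy look like there? 74% into the stretch of the path in which the bonds change, the electronic energy at B3LYP-D3(BJ)/def2-SVP in the gas phase stands at 41.6 kcal/mol above the complex of the two partners; C5-C2 is 2.04 Å long (bond order 0.67), O7-C6 is 1.38 Å long (0.95).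

Which bond goes when? O7-C6 reaches half of its change at 27% of the stretch of the path in which the bonds change. C5-C2 reaches half of its change at 60% of that stretch. As for the sequence, the blind forecast that C5-C2 would change before O7-C6 along the path does not hold: along the path C5-C2 lags behind O7-C6.

One question is left, the number of stages. The forecast that the path would run in two stages does not hold: the path has a single stage.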